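The dimethoxymethyl member is `COC(OC)[C:9](=[O:4])[C:5]1=[C:1]([CH3:2])CCC1>>COC(OC)/[C:9]([OH:4])=[C:5]1\CCC[C:1]1=[CH2:2]` and the 3-fluorophenyl member is `Fc1cccc([C:9]([C:5]2=[C:1]([CH3:2])CCC2)=[O:4])c1>>Fc1cccc(/[C:9](=[C:5]2\CCC[C:1]2=[CH2:2])[OH:4])c1`.

The two reactions drawn here belong to one class: read from left to right, each is a [1,5] sigmatropic shift of hydrogen from a methyl group, cis to the carbonyl group, to the oxygen of an enone or enal, giving a dienol.

One thing separates the two starting ketones: the group on the carbonyl carbon C9. In the dimethoxymethyl member, C9 carries a carbon with two methoxy groups on it. In the 3-fluorophenyl member, C9 carries a phenyl ring with one fluorine on it. The rest of the drawing is shared. Each ketone is built on a five-membered carbon ring with one double bond in the ring. In both members, C9 is bonded to O4 and to the ring carbon C5; C5 is double-bonded to the ring carbon C1, and C1 bears the methyl carbon C2, which holds H2. The job at hand is moving that one hydrogen from carbon to oxygen: H2-C2 breaks and H2-O4 forms. The double bonds shift along the chain of atoms: C9-O4 drops to a single bond, C5-C9 rises to a double bond, C1-C5 drops to a single bond and C2-C1 rises to a double bond. The changed group is attached to C9, right next to O4, the atom that picks up H2, and C9 is itself an atom whose bonds to O4 and C5 change. Each product is a dienol: O4 is now a hydroxyl oxygen on C9, C9 is double-bonded to C5, and C1 carries C2 as a methylene end.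

The geometries come from the gas phase for both media; for either member a barrier is the height above the reactant at its lowest located minimum; electronic energy and the level B3LYP-D3(BJ)/def2-SVP apply to every barrier here; which barrier is the lower is said only for gaps over 1.0 kcal/mol.

In the gas phase one finds a barrier of 30.2 kcal/mol for the dimethoxymethyl member and of 28.1 kcal/mol for the 3-fluorophenyl member; between the two lies a gap of 2.1 kcal/mol, the 3-fluorophenyl member being the lower.

For the dimethoxymethyl member the barrier in a conductor-like polarizable continuum model of toluene is 30.4 kcal/mol, for the 3-fluorophenyl member it is 28.8 kcal/mol; the gap is 1.6 kcal/mol, and the lower barrier is the 3-fluorophenyl member's.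

From the gas phase to the conductor-like model of toluene the dimethoxymethyl member's barrier moves by +0.2 kcal/mol and the 3-fluorophenyl member's by +0.7 kcal/mol; the 3-fluorophenyl member's barrier less the dimethoxymethyl member's makes a gap of -2.1 kcal/mol before the change and of -1.6 kcal/mol after, a move of 0.5 kcal/mol.

For the 148 pairs counted in this class, which 120 reactions make up, by size, the median move is 0.6 kcal/mol for a barrier and 0.1 kcal/mol for a gap, and eight gaps of ten move by 0.2 kcal/mol or less; of the 54 pairs whose gap is called in the gas phase, the order in the conductor-like model of toluene is the same in 48, the reverse in none and too close to call in 6; the class's count takes in this pair too.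

Should a further pair of this class come up, the gap in the gas phase stands for the gap in the conductor-like model of toluene, give or take 0.2 kcal/mol in eight cases of ten; against a gap's 0.1 kcal/mol, a barrier's own median move is 0.6 kcal/mol: twice as much or more; how true the continuum model is lies outside these numbers.

With 0.5 kcal/mol, the move of this pair's gap lies beyond the allowance of 0.2 kcal/mol; the pair's order holds: the 3-fluorophenyl member has the lower barrier in the gas phase and in the conductor-like model of toluene.

How often such an estimate holds was counted on some computed cases of the class; for further cases it may hold less often.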